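As drawn, the reacting carbon of one molecule carries an isopropyl group, and the two reacting carbons of the other carry a methyl group and a formyl group. The molecule with the isopropyl group is `CC(C)[C:6]#[N+:7][O-:1]`. C6 bears that group and is triply bonded to N7, which carries a formal positive charge and is joined to O1, a terminal oxygen with a formal negative charge. The partner is crotonaldehyde, `C/[CH:9]=[CH:8]/C=O`. C8 and C9 are joined by a double bond, and each bears one hydrogen. C9 also bears the methyl group, and C8 bears the formyl group through that group's carbon. The methyl and formyl groups are drawn on opposite sides of the double bond.

The three-atom chain C6, N7, O1 joins at its two ends to the two carbons of the double bond. C6-C8 forms, linking the carbon with the isopropyl group to the carbon with the formyl group, and O1-C9 forms, linking the terminal oxygen to the carbon with the methyl group. In the same step, C6-N7 drops to a double bond and C8-C9 drops to a single bond. At the transition state the reacting atoms form a ring of five atoms, and the formyl group's C=O is s-trans to the reacting C8-C9 double bond.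

The product, `CC(C)[C:6]1=[N:7][O:1][C@@H:9](C)[C@@H:8]1C=O`, is a neutral isoxazoline. Its five-membered ring runs from C6 through N7, O1, C9 and C8 back to C6. N7 and O1 are joined by a single bond, as they are in the drawn reactant. The isopropyl group stands on C6, the ring carbon double-bonded to N7. The formyl group stands on C8, between C6 and C9. The methyl group stands on C9, the ring carbon bonded to O1. C8 and C9 are stereocentres, each with one hydrogen.

This reaction's class has a card, which rests on 30 reactions of our own computing; each is, as drawn, a 1,3-dipolar cycloaddition of a nitrile oxide to an alkene, and has a path that joins its two ends; all of them pair a nitrile oxide with an (E)-1,2-disubstituted alkene, come from parent structures in which the group on the nitrile oxide's carbon and the (E) group across the double bond from the methyl group are varied, and have 9 to 11 non-hydrogen atoms in all. Energies are electronic energies at ωB97M-V/def2-TZVP//B3LYP-D3(BJ)/def2-SVP in the gas phase; a barrier counts from the separated molecules. From 8.8 kcal/mol to 14.7 kcal/mol run the middle eight tenths of the card's barriers; the median of all is 11.7 kcal/mol. The card's test on itself: each member is left out in turn and given the median of the others; the mean absolute error is 2.4 kcal/mol, and 43% of the estimates lie within two kcal/mol. Made without this reaction, the estimate is 11.9 kcal/mol. The barrier from the calculation itself is 8.8 kcal/mol. This barrier lies at the lower edge of the span in which eight of ten of the card's barriers lie. At 3.1 kcal/mol too high, the estimate's miss is larger than the card's mean error of 2.4 kcal/mol. At the saddle point, C6-C8: between 2.12 Å and 2.23 Å in eight of ten of the card's reactions, 2.19 Å by the card's estimate, 2.22 Å in the calculation; O1-C9: between 2.19 Å and 2.61 Å in eight of ten of the card's reactions, 2.39 Å by the card's estimate, 2.18 Å in the calculation. Judged by how far the bond changes have come, the transition state is early.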